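`COC(OC)[S@@+:7]([CH2-:9])[C:3](C)(C)[CH3:1]>>COC(OC)[S:7][CH3:9].C[C:3](C)=[CH2:1]`

`C[C:3](C)([S@@+:7](c1cc(F)cc(F)c1)[CH2-:9])[CH3:1]>>Fc1cc(F)cc([S:7][CH3:9])c1.C[C:3](C)=[CH2:1]`

As drawn, from left to right, either reaction is an alpha',beta elimination of a free sulfonium ylide over five centres, the ylide carbon taking the beta hydrogen, giving an alkene and a sulfide.

The one change between the two structures is the group on S7: a dimethoxymethyl group in the dimethoxymethyl member, a 3,5-difluorophenyl ring in the 3,5-difluorophenyl member. Everything else is drawn alike. In both members the reactant is a sulfonium ylide with three groups on S7. S7 carries the formal positive charge, and C9, a methylene carbon bonded to it, carries the formal negative charge. The third group is a tert-butyl group, bonded through its central carbon C3; C1 is one of its three methyl carbons, and H1 is a hydrogen on C1. In both reactions the H1-C9 bond forms, the H1-C1 and C3-S7 bonds break, and C1-C3 rises to a double bond. The changed group sits directly on S7, an atom that loses a bond, and its own bond to S7 stays intact. In the dimethoxymethyl member, the carbon on S7 bears a hydrogen and two methoxy groups; in the 3,5-difluorophenyl member, the ring carbon on S7 has fluorines at both meta positions. The products are isobutene in both reactions and a neutral sulfide: methyl dimethoxymethyl sulfide from the dimethoxymethyl member, 3,5-difluorophenyl methyl sulfide from the 3,5-difluorophenyl member, with C9 and H1 now part of the methyl group on S7.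

Two barriers that lie 1.0 kcal/mol or less apart count as too close to call; the kind of energy and the level stay the same throughout: electronic energy, at B3LYP-D3(BJ)/def2-SVP; the geometries come from the gas phase for both media; both members' barriers are counted from the reactant at its lowest located minimum. In the gas phase one finds a barrier of 10.8 kcal/mol for the dimethoxymethyl member and of 9.7 kcal/mol for the 3,5-difluorophenyl member; the 3,5-difluorophenyl member's is the lower by 1.1 kcal/mol. In a conductor-like polarizable continuum model of toluene, the dimethoxymethyl member has a barrier of 10.7 kcal/mol and the 3,5-difluorophenyl member one of 10.2 kcal/mol: 0.5 kcal/mol apart, and so too close to call. Between the gas phase and the conductor-like model of toluene the two barriers move by -0.1 kcal/mol (the dimethoxymethyl member) and +0.5 kcal/mol (the 3,5-difluorophenyl member); the 3,5-difluorophenyl member's barrier less the dimethoxymethyl member's makes a gap of -1.1 kcal/mol before the change and of -0.5 kcal/mol after, a move of 0.6 kcal/mol. For the 51 pairs counted in this class, which 49 reactions make up, the sizes of the moves have these medians: 0.6 kcal/mol for a barrier, 0.1 kcal/mol for a gap; for eight of ten gaps the move is 0.5 kcal/mol or less; where the gap is called in the gas phase, in 17 pairs, the order holds in the conductor-like model of toluene in 15, turns in none and is too close to call in 2; this pair is one of those counted. When a further pair of the class is taken up, the gap in the gas phase stands for the gap in the conductor-like model of toluene, give or take 0.5 kcal/mol in eight cases of ten; against a gap's 0.1 kcal/mol, a barrier's own median move is 0.6 kcal/mol: twice as much or more; these numbers are on the change of medium alone, not on how true the continuum model is. This pair's gap moves by 0.6 kcal/mol, beyond the allowance of 0.5 kcal/mol; the pair's order, called in the gas phase, comes too close to call in the conductor-like model of toluene.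

How often such an estimate holds was counted on some computed cases of the class; for further cases it may hold less often.

Outside that comparison, on the same geometries, the more reliable ωB97M-V/def2-TZVP gives gas-phase barriers of 19.3 kcal/mol for the dimethoxymethyl member and 19.4 kcal/mol for the 3,5-difluorophenyl member. By those values the two barriers are too close to rank.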